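The bonds to be made and broken stand in the drawn step `C[N@@+:6](c1cccc(Cl)c1)([CH2:8][C:1]#[CH:5])[O-:9]>>C[N:6](c1cccc(Cl)c1)[O:9][CH:5]=[C:1]=[CH2:8]`: C5-O9 forms and C8-N6 breaks. As drawn, from left to right, this step is a [2,3] shift of propargylamine N-oxides to O-allenyl hydroxylamines. The carbon chain rearranges in the same step: C1-C8, a single bond in the reactant, rises to a double bond, and C5-C1, drawn as a triple bond, ends as a double bond. C8 is a methylene carbon, and C5 is the terminal alkyne carbon bearing one hydrogen. In the reactant, N6 carries a formal positive charge and O9 a formal negative charge, whereas the product is drawn uncharged. N6 also bears a methyl group and a chlorophenyl ring, and both stay on N6. O9 stays bonded to N6 as well, so the new bond to C5 ends on an oxygen still joined to nitrogen. How far apart do C5 and O9 stand at the saddle point, and how stretched is C8-N6 there?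

The optimised saddle point has a single imaginary frequency of 104i cm-1 and lengths of 2.61 Å for C5-O9 and 2.06 Å for C8-N6 at the transition state. The reactant has C8-N6 measuring 1.53 Å at the reactant end of the path, and the product has C5-O9 measuring 1.38 Å at the product end of the path. Which of the two bonds has come further? By bond order is meant the Wiberg bond order in the IAO basis, by charge the IAO charge, at B3LYP-D3(BJ)/def2-SVP. In these terms the saddle point has a C5-O9 bond order of 0.13 at the transition state and a C8-N6 bond order of 0.43. C5-O9 has covered 12% of the way to its product bond order, and C8-N6 has covered 52% of the way to its product bond order. At the transition state, C8-N6 is further along than C5-O9. Where between reactant and product does the saddle point lie? The two forming and breaking bonds have made 32% of their change in bond order on average at the transition state, and the transition state is early. Which of the two bonds carries the motion across the saddle point? Of the stretching of the two forming and breaking bonds in the imaginary mode, C5-O9 makes up 80%.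

What happens to the charges on the atoms at the two ends of the chain's migration? O9 carries a charge of -0.69 e on O9 at the reactant end of the path and a charge of -0.49 e on O9 at the transition state. C8 carries a charge of -0.16 e on C8 at the reactant end of the path and a charge of -0.28 e on C8 at the transition state.

How high is the climb, and where does the step end? Unless the sentence names something else, read every energy as electronic energy at ωB97M-V/def2-TZVP on geometries from B3LYP-D3(BJ)/def2-SVP in the gas phase and every barrier as measured from the minimum at the reactant end of the path. In the calculation, one set of structures, the saddle point and the minima on both sides as optimised at B3LYP-D3(BJ)/def2-SVP, gives a barrier in electronic energy above the minimum at the reactant end of the path in the gas phase of 10.6 kcal/mol at B3LYP-D3(BJ)/def2-SVP, 11.3 kcal/mol at B3LYP/6-31G(d), 21.4 kcal/mol at M06-2X/6-311+G(d,p), 19.0 kcal/mol at ωB97X-D/6-311+G(d,p) and 20.8 kcal/mol at ωB97M-V/def2-TZVP. Does a continuum medium shift the barrier? Going from the gas phase to the SMD (solvation model based on density) continuum model of acetonitrile at B3LYP-D3(BJ)/def2-SVP, in electronic energy, raises the barrier, counted from the reactant at its lowest located minimum, by 1.2 kcal/mol. The computed step ends with a -20.5 kcal/mol reaction energy at ωB97M-V/def2-TZVP//B3LYP-D3(BJ)/def2-SVP in the gas phase, in electronic energy, between the minima at the two ends of the path.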